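Notes to self on the ring-opening of `C=C1CN=CC1C`, with labels `C=[C:7]1[CH2:5][N:3]=[CH:6][CH:8]1C`. Start with what sits where. The reactant is a five-membered ring holding one nitrogen. N3 is double-bonded to C6 and single-bonded to the methylene carbon C5. C5 is joined to C7, and C7 carries a methylene group outside the ring through a double bond. C7 is also joined to C8, which bears a methyl group and one hydrogen and closes the ring by its bond to C6.

Now the products: `C=[C:7]=[CH:8]C` and `[CH-:6]=[N+:3]=[CH2:5]`. The hydrocarbon keeps C7 and C8 with the outer methylene group and the methyl group. The other fragment keeps C5, N3 and C6, drawn with a positive formal charge on N3 and a negative one on C6. To get there, two ring bonds have to go: C8-C6 breaks and C5-C7 breaks. In the drawn structures C8-C7 rises to a double bond, which puts two double bonds on C7, and C5-N3 rises to a double bond, which does the same on N3. The whole step is `C=[C:7]1[CH2:5][N:3]=[CH:6][CH:8]1C>>C=[C:7]=[CH:8]C.[N+:3](=[CH-:6])=[CH2:5]`.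

Two sigma bonds are given up and one neutral ring becomes two fragments, one of them drawn with separated charges. How high is the saddle point for that, and where does the product end lie? And how does the number depend on the level named with it?

Convention for these notes: energies are given in electronic energy at B3LYP-D3(BJ)/def2-SVP in the gas phase, unless something else is named, and a barrier is counted from the minimum at the reactant end of the path. The saddle point and the minima on both sides were optimised at that level; every other level is a single point on those structures.

At the geometry's own level the calculation finds a barrier of 89.2 kcal/mol in electronic energy above the minimum at the reactant end of the path at B3LYP-D3(BJ)/def2-SVP in the gas phase. The product end comes with a reaction energy in electronic energy between the minima at the two ends of the path at B3LYP-D3(BJ)/def2-SVP in the gas phase that comes to 75.9 kcal/mol.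

What does the dispersion term contribute? Leaving it out yields a barrier of 89.0 kcal/mol in electronic energy above the minimum at the reactant end of the path at B3LYP/def2-SVP//B3LYP-D3(BJ)/def2-SVP in the gas phase. Put as a shift, at B3LYP-D3(BJ)/def2-SVP, in electronic energy, the D3(BJ) dispersion term moves the barrier, counted from the minimum at the reactant end of the path, by 0.2 kcal/mol, which counts as about the same. For the product end the same level has a reaction energy in electronic energy between the minima at the two ends of the path at B3LYP/def2-SVP//B3LYP-D3(BJ)/def2-SVP in the gas phase that comes to 73.6 kcal/mol.

Next level by name. Here the single points show a barrier of 94.1 kcal/mol in electronic energy above the minimum at the reactant end of the path at M06-2X/def2-TZVP//B3LYP-D3(BJ)/def2-SVP in the gas phase. Against the geometry's own level, in electronic energy in the gas phase, the change from B3LYP-D3(BJ)/def2-SVP to M06-2X/def2-TZVP//B3LYP-D3(BJ)/def2-SVP raises the barrier, counted from the minimum at the reactant end of the path, by 4.9 kcal/mol. Alongside stands a reaction energy in electronic energy between the minima at the two ends of the path at M06-2X/def2-TZVP//B3LYP-D3(BJ)/def2-SVP in the gas phase that comes to 78.5 kcal/mol.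

The remaining level. The computed result is a barrier of 97.6 kcal/mol in electronic energy above the minimum at the reactant end of the path at ωB97M-V/def2-TZVP//B3LYP-D3(BJ)/def2-SVP in the gas phase. With it goes a reaction energy in electronic energy between the minima at the two ends of the path at ωB97M-V/def2-TZVP//B3LYP-D3(BJ)/def2-SVP in the gas phase that comes to 82.5 kcal/mol. As for the shift, in electronic energy in the gas phase, the change from B3LYP-D3(BJ)/def2-SVP to ωB97M-V/def2-TZVP//B3LYP-D3(BJ)/def2-SVP raises the barrier, counted from the minimum at the reactant end of the path, by 8.4 kcal/mol.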